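Student: I keep seeing different barriers quoted for one and the same saddle point, so what does the barrier of this step actually mean?

Tutor: Let us start with the drawing, `c1coc([CH2:5][OH:3])n1.C[C:1](C(F)(F)F)=[O:8]>>c1coc([CH:5]=[O:3])n1.C[C@H:1](C(F)(F)F)[OH:8]`. On the left, C5 carries O3 and H5, O3 carries H3, and C5 hangs on the ring carbon that lies between the ring oxygen and the ring nitrogen. In the partner, C1 carries a methyl group and the trifluoromethyl group, and it is double-bonded to O8.

The step drawn here, read from left to right, is an uncatalysed transfer of two hydrogens from an alcohol to a carbonyl group.

Reading the two sides against each other, two bonds form, H5-C1 and H3-O8, and two break, H5-C5 and O3-H3. C5-O3 rises to a double bond, and C1-O8 drops to a single bond.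

That leaves three questions. How high does the saddle point between these two ends stand? From which starting point is that height counted? How does the height move when the level of theory or the surrounding medium changes while the structures stay put?

Any barrier needs its terms stated. What follows is electronic energy at ωB97M-V/def2-TZVP on geometries from B3LYP-D3(BJ)/def2-SVP in the gas phase wherever nothing else is named, with each barrier counted from the separated molecules. For this step the calculation gives a barrier in electronic energy above the separated molecules at ωB97M-V/def2-TZVP//B3LYP-D3(BJ)/def2-SVP in the gas phase that comes to 30.7 kcal/mol.

Now the starting point. The two molecules can also be taken once they have met, as a complex, and that complex is a zero of its own. Measured from there, the step has a barrier in electronic energy above the complex of the two partners at ωB97M-V/def2-TZVP//B3LYP-D3(BJ)/def2-SVP in the gas phase that comes to 39.2 kcal/mol. The distance between the two zeros can also be read at the level that built the geometries. Counted from the complex of the two partners the barrier in electronic energy at B3LYP-D3(BJ)/def2-SVP in the gas phase is 13.9 kcal/mol higher than counted from the separated molecules. Keep basis-set superposition in mind: with a double-zeta basis, partners that sit close use each other's basis functions, so the complex and the saddle point both come out a few kcal/mol too low relative to the separated molecules.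

Next comes the level of theory. Keep every structure as it is, and change only the method that assigns the energy. In the calculation, the barrier in electronic energy above the separated molecules in the gas phase, always with the saddle point and the minima on both sides as optimised at B3LYP-D3(BJ)/def2-SVP, comes to 19.6 kcal/mol at B3LYP-D3(BJ)/def2-SVP, 29.4 kcal/mol at M06-2X/6-311+G(d,p), 18.2 kcal/mol at PBE0-D3(BJ)/def2-SVP, 23.2 kcal/mol at PBE0-D3(BJ)/def2-TZVP and 30.7 kcal/mol at ωB97M-V/def2-TZVP. Read as shifts, set against B3LYP-D3(BJ)/def2-SVP, M06-2X/6-311+G(d,p)//B3LYP-D3(BJ)/def2-SVP raises the barrier, counted from the separated molecules, by 9.8 kcal/mol, both in electronic energy in the gas phase; set against B3LYP-D3(BJ)/def2-SVP, PBE0-D3(BJ)/def2-SVP//B3LYP-D3(BJ)/def2-SVP lowers the barrier, counted from the separated molecules, by 1.4 kcal/mol, both in electronic energy in the gas phase; set against B3LYP-D3(BJ)/def2-SVP, PBE0-D3(BJ)/def2-TZVP//B3LYP-D3(BJ)/def2-SVP raises the barrier, counted from the separated molecules, by 3.6 kcal/mol, both in electronic energy in the gas phase.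

The surrounding medium is the last thing to vary. For acetonitrile, going from the gas phase to a conductor-like polarizable continuum model of acetonitrile at B3LYP-D3(BJ)/def2-SVP, in electronic energy, moves the barrier, counted from the separated molecules, by 0.6 kcal/mol, which counts as about the same, and going from the gas phase to the SMD (solvation model based on density) continuum model of acetonitrile at B3LYP-D3(BJ)/def2-SVP, in electronic energy, moves the barrier, counted from the separated molecules, by 0.0 kcal/mol, which counts as about the same. For toluene, going from the gas phase to a conductor-like polarizable continuum model of toluene at B3LYP-D3(BJ)/def2-SVP, in electronic energy, moves the barrier, counted from the separated molecules, by 0.4 kcal/mol, which counts as about the same, and going from the gas phase to the SMD (solvation model based on density) continuum model of toluene at B3LYP-D3(BJ)/def2-SVP, in electronic energy, moves the barrier, counted from the separated molecules, by 0.7 kcal/mol, which counts as about the same.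

Where does the step lead, then, once the former H5 sits on C1 and the former H3 on O8?

The path has a -0.7 kcal/mol reaction energy in electronic energy between the minima at the two ends of the path at B3LYP-D3(BJ)/def2-SVP in the gas phase. The step ends with a -0.1 kcal/mol reaction energy in electronic energy between the minima at the two ends of the path at ωB97M-V/def2-TZVP//B3LYP-D3(BJ)/def2-SVP in the gas phase.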